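I start with the drawings. `COC(=O)C[C:4](=[O:7])[OH:5]` carries a methyl ester group at one end, then a methylene carbon, then C4, which holds a double bond to O7 and a single bond to O5, and O5 bears H5. `[O:8]=[CH:1][OH:6]` has C1 with a double bond to O8 and a single bond to O6, and O6 bears H6. In the products, the former H5 sits on O8 and the former H6 sits on O7. So H5-O8 and O7-H6 are the new bonds, while H5-O5 and H6-O6 break. Two bonds form and two break. In the same step, O5-C4 rises to a double bond, C1-O6 rises to a double bond, C4-O7 drops to a single bond and O8-C1 drops to a single bond. The two molecules keep their drawn skeletons and trade one hydrogen each.

How high is the saddle point of this exchange? Which kind of energy do I quote? From which zero do I count? I take these in turn.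

I settle the ground rule: energies are given in electronic energy at ωB97M-V/def2-TZVP//B3LYP-D3(BJ)/ma-def2-SVP (with p functions on hydrogen) in a conductor-like polarizable continuum model of water, unless something else is named, and a barrier is counted from the separated molecules; the geometries were optimised in that medium too. The saddle point of the exchange carries a -2.9 kcal/mol barrier in electronic energy above the separated molecules at ωB97M-V/def2-TZVP//B3LYP-D3(BJ)/ma-def2-SVP (with p functions on hydrogen) in a conductor-like polarizable continuum model of water. I include the zero-point term and get a -6.6 kcal/mol barrier in electronic energy with zero-point energy above the separated molecules at ωB97M-V/def2-TZVP//B3LYP-D3(BJ)/ma-def2-SVP (with p functions on hydrogen) in a conductor-like polarizable continuum model of water. Enthalpy is my next stop, with a -7.2 kcal/mol barrier in enthalpy above the separated molecules at ωB97M-V/def2-TZVP//B3LYP-D3(BJ)/ma-def2-SVP (with p functions on hydrogen) in a conductor-like polarizable continuum model of water. Free energy comes next, and I get a 5.0 kcal/mol barrier in free energy (harmonic, 1 atm) above the separated molecules at ωB97M-V/def2-TZVP//B3LYP-D3(BJ)/ma-def2-SVP (with p functions on hydrogen) in a conductor-like polarizable continuum model of water. I change the treatment of the low modes and find a 5.7 kcal/mol barrier in free energy (low modes after Grimme, 1 atm) above the separated molecules at ωB97M-V/def2-TZVP//B3LYP-D3(BJ)/ma-def2-SVP (with p functions on hydrogen) in a conductor-like polarizable continuum model of water.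

Now the standard state. The standard state of a dissolved species is the reference pressure or concentration at which its free energy is quoted. Back on harmonic modes, the other standard state gives a 3.1 kcal/mol barrier in free energy (harmonic, 1 M) above the separated molecules at ωB97M-V/def2-TZVP//B3LYP-D3(BJ)/ma-def2-SVP (with p functions on hydrogen) in a conductor-like polarizable continuum model of water. With the low modes treated again, I land on a 3.8 kcal/mol barrier in free energy (low modes after Grimme, 1 M) above the separated molecules at ωB97M-V/def2-TZVP//B3LYP-D3(BJ)/ma-def2-SVP (with p functions on hydrogen) in a conductor-like polarizable continuum model of water.

Now the zero of the count. Where else can the count start? Back in electronic energy, the saddle point carries a 6.2 kcal/mol barrier in electronic energy above the complex of the two partners at ωB97M-V/def2-TZVP//B3LYP-D3(BJ)/ma-def2-SVP (with p functions on hydrogen) in a conductor-like polarizable continuum model of water. In free energy, I have a 2.1 kcal/mol barrier in free energy (low modes after Grimme, 1 M) above the complex of the two partners at ωB97M-V/def2-TZVP//B3LYP-D3(BJ)/ma-def2-SVP (with p functions on hydrogen) in a conductor-like polarizable continuum model of water. How far apart do the two zeros lie? Counted from the complex of the two partners the barrier in electronic energy at B3LYP-D3(BJ)/ma-def2-SVP (with p functions on hydrogen) in a conductor-like polarizable continuum model of water is 11.8 kcal/mol higher than counted from the separated molecules. Keep basis-set superposition in mind: with a double-zeta basis, partners that sit close use each other's basis functions, so the complex and the saddle point both come out a few kcal/mol too low relative to the separated molecules.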